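`Brc1ccc([S@:1]([S:2][CH3:3])=[O:6])cc1`

What is the barrier of the step below, and how does its number depend on the level and the medium in which it is quoted?

S1 carries a benzene ring with a bromine para to it and a double bond to O6. S1 is also joined to S2, and S2 carries the methyl carbon C3, one of whose hydrogens is H3. As drawn, the step is `Brc1ccc([S@:1]([S:2][CH3:3])=[O:6])cc1>>[CH2:3]=[S:2].Brc1ccc([S:1][OH:6])cc1`. As drawn, from left to right, this step is a syn elimination of a thiosulfinate over five centres, giving a thiocarbonyl compound and a sulfenic acid. On these structures, H3-O6 forms, H3-C3 breaks and S2-S1 breaks, S1-O6 drops to a single bond, and C3-S2 rises to a double bond.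

From these structures the forecaster reasoned that the H3-O6 bond would be strong. It thought that the new pi bond in C3-S2 would be weak and that the loss of S2-S1 would also count against the products. The forecaster assumed that a methyl carbon with no substituents would give an unstabilized thiocarbonyl end. It concluded that the electronic energy should rise over the step. The forecaster judged that a weak S2-S1 bond would help the barrier. It argued that the strong H3-C3 bond and an acute angle at H3 would work against that help. It concluded that these two costs should outweigh the help.

Now for the calculation. Unless something else is named, an energy here is an electronic energy at ωB97M-V/def2-TZVP on geometries from B3LYP-D3(BJ)/def2-SVP in the gas phase and a barrier is counted from the reactant at its lowest located minimum. The calculation gives a barrier of 29.9 kcal/mol above the reactant at its lowest located minimum, in electronic energy at ωB97M-V/def2-TZVP//B3LYP-D3(BJ)/def2-SVP in the gas phase. The blind forecast of 33.0 kcal/mol for the barrier in electronic energy above the reactant at its lowest located minimum at ωB97M-V/def2-TZVP//B3LYP-D3(BJ)/def2-SVP in the gas phase proved 3.1 kcal/mol too high.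

The next question is the level of theory. With the saddle point and the minima on both sides kept as optimised at B3LYP-D3(BJ)/def2-SVP, the barrier in electronic energy above the reactant at its lowest located minimum in the gas phase comes to 18.3 kcal/mol at B3LYP-D3(BJ)/def2-SVP, 21.9 kcal/mol at B3LYP/6-31G(d), 22.8 kcal/mol at B3LYP-D3(BJ)/6-31G(d), 21.6 kcal/mol at ωB97X-D/def2-SVP and 29.9 kcal/mol at ωB97M-V/def2-TZVP. Three of those levels can also be read as a shift from the level of the geometry. With B3LYP-D3(BJ)/def2-SVP as the reference, B3LYP/6-31G(d)//B3LYP-D3(BJ)/def2-SVP gives a barrier, counted from the reactant at its lowest located minimum, that is 3.6 kcal/mol higher, in electronic energy in the gas phase. Then, with B3LYP-D3(BJ)/def2-SVP as the reference, B3LYP-D3(BJ)/6-31G(d)//B3LYP-D3(BJ)/def2-SVP gives a barrier, counted from the reactant at its lowest located minimum, that is 4.5 kcal/mol higher, in electronic energy in the gas phase. And with B3LYP-D3(BJ)/def2-SVP as the reference, ωB97X-D/def2-SVP//B3LYP-D3(BJ)/def2-SVP gives a barrier, counted from the reactant at its lowest located minimum, that is 3.3 kcal/mol higher, in electronic energy in the gas phase.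

Next comes the medium, in two continuum models of each of two solvents. Here the barrier, counted from the reactant at its lowest located minimum, moves by 0.8 kcal/mol on the way from the gas phase into a conductor-like polarizable continuum model of acetonitrile, at B3LYP-D3(BJ)/def2-SVP, in electronic energy: the two values count as about the same. Then the barrier, counted from the reactant at its lowest located minimum, moves by 0.3 kcal/mol on the way from the gas phase into the SMD (solvation model based on density) continuum model of acetonitrile, at B3LYP-D3(BJ)/def2-SVP, in electronic energy: the two values count as about the same. In the other solvent, the barrier, counted from the reactant at its lowest located minimum, moves by 0.4 kcal/mol on the way from the gas phase into a conductor-like polarizable continuum model of toluene, at B3LYP-D3(BJ)/def2-SVP, in electronic energy: the two values count as about the same. With its second model, the barrier, counted from the reactant at its lowest located minimum, moves by 0.1 kcal/mol on the way from the gas phase into the SMD (solvation model based on density) continuum model of toluene, at B3LYP-D3(BJ)/def2-SVP, in electronic energy: the two values count as about the same.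

What remains is where the step leads. The path ends at a 22.8 kcal/mol reaction energy between the minima at the two ends of the path, in electronic energy at ωB97M-V/def2-TZVP//B3LYP-D3(BJ)/def2-SVP in the gas phase. The calculation also offers a 13.0 kcal/mol reaction energy between the minima at the two ends of the path, in electronic energy at B3LYP-D3(BJ)/def2-SVP in the gas phase. The step closes with a 26.1 kcal/mol reaction energy between the separate, relaxed molecules of the two sides, in electronic energy at ωB97M-V/def2-TZVP//B3LYP-D3(BJ)/def2-SVP in the gas phase. The blind forecast of 12.0 kcal/mol for the reaction energy in electronic energy between the separate, relaxed molecules of the two sides at ωB97M-V/def2-TZVP//B3LYP-D3(BJ)/def2-SVP in the gas phase proved 14.1 kcal/mol too low.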